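Let us begin with what the forecaster could see: the two sides of the step, the bonds that change, the level and the medium. It could see no number from the calculation, neither an energy nor a length nor a bond order. We write the step on the board as it had it: `Cc1cccc(-[n:8]2[n:1][c:5](C)[o:4][c:6]2=O)c1>>Cc1cccc([N-:8][N+:1]#[C:5]C)c1.O=[C:6]=[O:4]`.

The step drawn here, read from left to right, is a loss of carbon dioxide from a 1,3,4-oxadiazol-2(3H)-one to a nitrile imine.

Let us read the drawing slowly. On the left stands a five-membered ring of N8, N1, C5, O4 and C6. N8 bears an aryl ring with a methyl group in the meta position. C5 bears a methyl group, and C6 bears a carbonyl oxygen outside the ring. Two ring bonds break, C5-O4 and N8-C6. On the right, C6 and O4 leave with the carbonyl oxygen as carbon dioxide. What remains is a chain of N8, N1 and C5, with a triple bond between N1 and C5, a positive formal charge on N1 and a negative formal charge on N8.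

Now the forecaster's reasoning, which we retell before we look at anything else. The forecaster reasoned that carbon dioxide would be an excellent fragment to lose. It thought that the nitrile imine would be a high-energy product. The forecaster expected the step to be clearly endothermic. The forecaster assumed that a ring of this kind would need strong heating to fragment, and it inferred its barrier from that.

On the two breaking bonds the lengths were to come from the reverse direction. The forecaster pictured the nitrile imine adding to carbon dioxide. It reasoned that N8 would attack C6 in that addition, and it expected N8-C6 to be only moderately stretched at the transition state. C5-O4 should be stretched much further, with the growing triple-bond character at C5 pushing the oxygen away. The forecaster concluded that the transition state would be late, since the step should be endothermic and both breaking bonds should be clearly elongated.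

We turn to the calculation, and we fix the convention before any energy: unless something else is named, an energy here is an electronic energy at ωB97M-V/def2-TZVP on geometries from B3LYP-D3(BJ)/def2-SVP in the gas phase, and a barrier is counted from the reactant at its lowest located minimum. How many stages does the path have? The path has a single stage. Between the two sides of the drawing the calculation gives a reaction energy in electronic energy between the separate, relaxed molecules of the two sides at ωB97M-V/def2-TZVP//B3LYP-D3(BJ)/def2-SVP in the gas phase that comes to 49.6 kcal/mol. The climb comes out as a barrier in electronic energy above the reactant at its lowest located minimum at ωB97M-V/def2-TZVP//B3LYP-D3(BJ)/def2-SVP in the gas phase that comes to 59.9 kcal/mol. The blind forecast of 39.0 kcal/mol for the barrier in electronic energy above the reactant at its lowest located minimum at ωB97M-V/def2-TZVP//B3LYP-D3(BJ)/def2-SVP in the gas phase lies 20.9 kcal/mol under the calculated value.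

Back to the ring and its two breaking bonds, taking the oxygen side of the ring to begin with. The reactant has C5-O4 measuring 1.36 Å at the reactant end of the path. The optimised saddle structure has C5-O4 measuring 2.30 Å at the transition state. The forecast of 2.05 Å for C5-O4 is 0.25 Å shorter than the calculated value.

On the nitrogen side we start from N8-C6 measuring 1.38 Å at the reactant end of the path. Moving along the path, we arrive at N8-C6 measuring 1.76 Å at the transition state. The forecast of 1.75 Å for N8-C6 is 0.01 Å shorter than the calculated value and counts as a hit.

How far has each bond come? We need a common scale for that question. The charges are IAO charges and the bond orders are of Wiberg's kind, in the IAO basis, at B3LYP-D3(BJ)/def2-SVP. The breaking bonds show a C5-O4 bond order of 0.14 at the transition state and an N8-C6 bond order of 0.54. Beside them stand a C5-N1 bond order of 2.24, a C6-O4 bond order of 1.60 and an N1-N8 bond order of 1.25.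

What do the atoms carry? At the oxygen we set -0.30 e on O4 at the reactant end of the path beside -0.49 e on O4 at the transition state. At the aryl-bearing nitrogen we set -0.05 e on N8 at the reactant end of the path beside -0.15 e on N8 at the transition state.

Now we put the bond orders on a common footing. C5-O4 stands at 86% of its change in bond order, and N8-C6 stands at 54% of its change in bond order. At the transition state, N8-C6 is less advanced than C5-O4. On average the two breaking bonds stand at 70% of their change in bond order at the transition state, and the calculation has a synchronicity of 0.77 at the transition state.

Where on the path does the saddle point stand? The blind forecast that the transition state would be late holds: the saddle point is late.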